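Look at the atom labels and ask which bonds have to be made and which have to be broken in this step: `FC(F)(F)[C:3](=[CH2:5])/[CH:1]=[CH:6]/CCC/[CH:4]=[CH:2]/C(F)(F)F>>FC(F)(F)[C:3]1=[CH:1][C@H:6]2CCC[C@H:4]2[C@H:2](C(F)(F)F)[CH2:5]1`. The step drawn here, read from left to right, is an intramolecular Diels-Alder reaction.

So what has to be made? Two new bonds form, C5-C2 and C6-C4. And what has to be broken? No bonded pair of atoms comes apart completely: every pair joined in the reactant is still joined in the product. Instead, three double bonds drop to single bonds: C5-C3, C1-C6 and C2-C4. C3-C1, drawn single in the reactant, rises to a double bond.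

Where do you find these atoms in the reactant? It is one open chain. C5 is a methylene end, double-bonded to C3. C3 carries a trifluoromethyl group and is joined to C1, and C1 is double-bonded to C6, so C5, C3, C1 and C6 make up the diene. C1 and C6 each bear one hydrogen. A tether of three methylene groups links C6 to C4. C4 is double-bonded to C2, and C2 carries the second trifluoromethyl group. You can read both C1-C6 and C2-C4 as trans in the drawing.

What is new in the product? You get a six-membered ring of C3, C1, C6, C4, C2 and C5, with its one double bond at C3-C1. The tether and the new C6-C4 bond close a five-membered ring, fused to the six-membered ring at that bond. C6, C4 and C2 are now stereocentres, each bearing one hydrogen, and C5 is a ring methylene.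

Gas phase, electronic energies, barriers from the reactant at its lowest located minimum; the geometries come from B3LYP-D3(BJ)/def2-SVP. This step's barrier is 19.0 kcal/mol at B3LYP-D3(BJ)/def2-SVP and 24.2 kcal/mol at ωB97M-V/def2-TZVP: it moves by +5.2 kcal/mol. The class's own record, 329 steps computed alike: a median move of +5.0 kcal/mol, eight of ten from +4.1 kcal/mol to +6.1 kcal/mol: this step lies inside that span. What to allow for on a next step of this class computed alike: 1.1 kcal/mol around the barrier at B3LYP-D3(BJ)/def2-SVP with the class's median added, as in eight of ten or more of these steps. Tried on this step: 24.0 kcal/mol expected, 24.2 kcal/mol found at ωB97M-V/def2-TZVP: off by 0.2 kcal/mol, inside the allowance.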